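`C[C:3]1(C)[O:9][CH:1]=[C:6]1c1ccc(Br)cc1`

Groups first: C3 carries two methyl groups, C6 carries a phenyl ring with bromine para to its link to C6, and C1 carries one hydrogen. C3 and C6 have no hydrogen on them, so the one on C1 is the sole hydrogen on any atom of the four-membered ring. The reaction as drawn: `C[C:3]1(C)[O:9][CH:1]=[C:6]1c1ccc(Br)cc1>>C[C:3](C)=[C:6](c1ccc(Br)cc1)[CH:1]=[O:9]`. On the left is a neutral four-membered ring of one oxygen and three carbons, with one carbon-carbon double bond inside it. Going round it: O9 sits between C3 and C1, C1 is double-bonded to C6, and C6 joins back to C3. O9 is an enol ether oxygen on its C1 side and a tertiary alkyl ether oxygen on its C3 side. The aryl-bearing alkene carbon C6 is the ring neighbour of the dimethyl carbon C3. In the reaction O9-C3 breaks and the ring opens. No new pair of atoms gets joined; O9-C1 rises to a double bond, C6-C3 rises to a double bond, and C1-C6 drops to a single bond. What comes out is an open-chain unsaturated aldehyde, with C1 as the aldehyde carbon and C3 as a dimethyl alkene end. Of this reaction's class 58 reactions are computed by us and summarised on a card (the numbers of one class's reactions, counted together); each is, as drawn, a four-electron ring opening of a 2H-oxete; all of them start from 2H-oxete, 3-methyl-2H-oxete, or a 2,2-dimethyl-2H-oxete with a group at position 3. The setting: electronic energy, ωB97M-V/def2-TZVP//B3LYP-D3(BJ)/def2-SVP, the gas phase; a barrier is measured from the minimum at the reactant end of the path. The barriers on the card centre on a median of 27.9 kcal/mol and, for eight of ten, stay between 25.6 kcal/mol and 30.1 kcal/mol. Tried on its own members, each left out in turn, the median of the others misses the calculated barrier by 1.4 kcal/mol on the mean; 76% of these estimates lie within two kcal/mol. Estimated from the other members alone, this reaction's barrier is 27.9 kcal/mol. Computed, this reaction's barrier comes to 28.1 kcal/mol. The range of eight in ten of the card's barriers has this one inside it. The estimate stands 0.2 kcal/mol too low, which is smaller than the 1.4 kcal/mol that the card errs by on the mean. At the saddle point, the card has O9-C3 between 2.06 Å and 2.12 Å in eight of ten reactions and estimates 2.09 Å; calculated: 2.09 Å.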